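The reaction as drawn is `C1=C(c2ccccc2)CCN(C[C:1]#[CH:3])C1.COc1ccc([N:2]=[N+:9]=[N-:6])cc1>>COc1ccc(-[n:2]2[cH:3][c:1](CN3CC=C(c4ccccc4)CC3)[n:6][n:9]2)cc1`. In the alkyne of the substrate, C3 carries only a hydrogen, while C1 carries a methylene group joined to the ring nitrogen. In the anisyl azide, N2 carries the aromatic ring with its methoxy group, N9 is the central nitrogen with a formal positive charge, and N6 is the terminal nitrogen with a formal negative charge. The ring double bond and its phenyl group are drawn unchanged in the product. In kind, the step is a cycloaddition of an azide to a terminal alkyne that gives the 1,4-triazole. The new bonds are C3-N2 and C1-N6, and they close the triazole ring.

Several questions follow from the drawing. How long are the two new bonds at the saddle point, and is one shorter than the other? What has become of C3-C1 in the alkyne and of N2-N9 and N9-N6 in the azide? Which partner gives up charge? The origin of the geometries and energies is a neural network potential named OrbMol v2. The potential imitates ωB97M-V/def2-TZVPD. A small network trained on related steps at the potential's target DFT level corrected both geometries and energies.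

The optimised transition state shows lengths of 2.15 Å for C3-N2 and 2.13 Å for C1-N6 at the saddle point. Beside these stand C3-N2 measuring 1.35 Å in the path's last minimum and C1-N6 measuring 1.36 Å at the end of the path. For the bonding, charges and Wiberg bond orders were computed with GFN2-xTB. The new bonds show a bond order of 0.24 for C3-N2 at the saddle and a bond order of 0.27 for C1-N6. The link between the alkyne carbons has a bond order of 2.58 for C3-C1. The azide chain has a bond order of 1.44 for N2-N9 and a bond order of 2.08 for N9-N6. On the question of charge, the substrate has given up electron density at the transition state, and the anisyl azide has taken up electron density at the saddle point.

How high does the barrier lie, and where does the step end? For the energies, the zero is the complex of both partners, in gas-phase electronic energy. The climb comes out as a barrier of 23.4 kcal/mol. The step closes with a reaction energy of -70.1 kcal/mol between the minima at either end. One arrangement and conformer of the partners was followed, and a lower one may exist.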